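Bonds to make in `CC(C)[N:7]=[N+:8]=[N-:3].CCS(=O)(=O)[C:4]#[N:5]>>CCS(=O)(=O)[c:4]1[n:7](C(C)C)[n:8][n:3][n:5]1`: N7-C4 and N3-N5. The step drawn here, read from left to right, is a 1,3-dipolar cycloaddition of an organic azide to a nitrile. Partner A is `CC(C)[N:7]=[N+:8]=[N-:3]`, which bears N3, N7 and N8, and partner B is `CCS(=O)(=O)[C:4]#[N:5]`, which bears C4 and N5.

Reading the drawing: N7 carries the isopropyl group, C4 carries the ethylsulfonyl group, and N3 and N5 carry no substituent. So N7-C4 joins the two substituted ends and N3-N5 joins the two bare ends. The sulfur of the ethylsulfonyl group is bonded straight to C4, with two oxygens and an ethyl group on it. N8 is the middle nitrogen of partner A; it stays bonded to N7 and N3 and takes no new partner. C4-N5 is a triple bond as drawn in partner B, and N7-N8 and N8-N3 are double bonds as drawn in partner A; all end up as ring bonds in the product. That product has a five-membered ring of one carbon and four nitrogens.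

Open questions: what do the two new bonds look like at the saddle point? Which partner gives electrons? What does it cost to bend each partner into shape? How high is the barrier, and where does the step end?

The saddle point carries a single imaginary frequency of 369i cm-1. Its geometry has N7-C4 at 1.84 Å and N3-N5 at 2.37 Å at the transition state. For scale, the ring in the product has an N7-C4 distance of 1.35 Å at the product end of the path and an N3-N5 distance of 1.35 Å.

Bond orders are Wiberg bond orders in the IAO basis and charges are IAO charges, at B3LYP-D3(BJ)/def2-SVP. In those terms, the bond order of N3-N5 at the transition state, 0.24, is smaller than that of N7-C4, 0.45. How far has each bond travelled? N7-C4 has made 34% of its change in bond order at the transition state, and N3-N5 has made 18% of its change in bond order. Two of the drawn multiple bonds stand at N8-N3 with a bond order of 2.22 and C4-N5 with a bond order of 2.49. Where does this point lie between the two ends? The two forming bonds have made 26% of their change in bond order on average, and the transition state is early. Along the path the bonds change in one stage, with a synchronicity of 0.69 at the transition state.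

Which way do the electrons go? Partner A has given up 0.23 e of charge at the transition state, and partner B has taken up 0.23 e of charge at the transition state. Atom by atom, the calculation places a charge of -0.17 e on N5 at the reactant end of the path and a charge of -0.30 e on N5 at the transition state. On the orbital side, the gap from the HOMO of partner A to the LUMO of partner B at B3LYP-D3(BJ)/def2-SVP, 5.7 eV, is smaller than the gap from the HOMO of partner B to the LUMO of partner A at B3LYP-D3(BJ)/def2-SVP, 8.4 eV.

Now the energies. Barriers are counted from the separated molecules; unless something else is named they are given in free energy (harmonic, 1 M), in the gas phase, at ωB97M-V/def2-TZVP//B3LYP-D3(BJ)/def2-SVP. What does the bending cost? The electronic distortion energy of partner A at B3LYP-D3(BJ)/def2-SVP in the gas phase, 16.4 kcal/mol, is larger than that of partner B, 8.1 kcal/mol. Set against the attraction of the two partners, the 16.4 kcal/mol of electronic energy to distort partner A, the 8.1 kcal/mol of electronic energy to distort partner B and the electronic interaction energy of -20.4 kcal/mol between them add up to the barrier of 4.1 kcal/mol in electronic energy above the separated molecules at B3LYP-D3(BJ)/def2-SVP in the gas phase.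

How high is the barrier? The calculation gives a 25.7 kcal/mol barrier in free energy (harmonic, 1 M) above the separated molecules at ωB97M-V/def2-TZVP//B3LYP-D3(BJ)/def2-SVP in the gas phase. And where does the step end? It closes with a -26.9 kcal/mol reaction energy in free energy (harmonic, 1 M) between the separate, relaxed molecules of the two sides at ωB97M-V/def2-TZVP//B3LYP-D3(BJ)/def2-SVP in the gas phase.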